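Notes to self on what "the barrier" of this cycloaddition means. Start with the drawings. The dipole `C[N-:6][N+:4]#[C:7]C(F)(F)F` has a methyl group on N6 and a trifluoromethyl group on C7, with N4 between them. The alkene `N#C[C:5](C#N)=[CH2:2]` carries two cyano groups on C5, and C2 is a plain methylene end. Two bonds form, C7-C5 and N6-C2, and the reacting atoms make a ring of five atoms at the transition state. The product is `CN1CC(C#N)(C#N)C(C(F)(F)F)=N1`.

From the structures alone, the forecaster reasoned that the two cyano groups make the alkene a strong acceptor and that the dipole donates into it. It reasoned that the trifluoromethyl group would slow things slightly. It also thought that building the quaternary centre at C5 would cost something on the way up. A low barrier was therefore expected. For the reaction energy, the forecaster argued that trading pi bonds for two sigma bonds should release a lot of energy, and it expected lost conjugation at C5 to trim that somewhat.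

Convention before any energy: unless something else is named, an energy here is an electronic energy at ωB97M-V/def2-TZVP on geometries from B3LYP-D3(BJ)/def2-SVP in the gas phase, and a barrier is counted from the separated molecules. For the saddle point the calculation gives a barrier of 3.4 kcal/mol in electronic energy above the separated molecules at ωB97M-V/def2-TZVP//B3LYP-D3(BJ)/def2-SVP in the gas phase. The blind forecast of 6.0 kcal/mol for the barrier in electronic energy above the separated molecules at ωB97M-V/def2-TZVP//B3LYP-D3(BJ)/def2-SVP in the gas phase lies 2.6 kcal/mol over the calculated value. The two sides of the reaction are separated by a reaction energy of -64.1 kcal/mol in electronic energy between the separate, relaxed molecules of the two sides at ωB97M-V/def2-TZVP//B3LYP-D3(BJ)/def2-SVP in the gas phase. About that release: the blind forecast of -48.0 kcal/mol for the reaction energy in electronic energy between the separate, relaxed molecules of the two sides at ωB97M-V/def2-TZVP//B3LYP-D3(BJ)/def2-SVP in the gas phase lies 16.1 kcal/mol over the calculated value.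

Now the kinds of energy, one by one. Adding vibrations at their ground level leads to a barrier of 4.4 kcal/mol in electronic energy with zero-point energy above the separated molecules at ωB97M-V/def2-TZVP//B3LYP-D3(BJ)/def2-SVP in the gas phase. The enthalpy of activation is the difference in enthalpy between the transition state and the starting molecules, thermal terms included. Here it comes out as a barrier of 4.0 kcal/mol in enthalpy above the separated molecules at ωB97M-V/def2-TZVP//B3LYP-D3(BJ)/def2-SVP in the gas phase. The next kind is a barrier of 18.0 kcal/mol in free energy (harmonic, 1 atm) above the separated molecules at ωB97M-V/def2-TZVP//B3LYP-D3(BJ)/def2-SVP in the gas phase. Handling the low modes differently, I get a barrier of 18.2 kcal/mol in free energy (low modes after Grimme, 1 atm) above the separated molecules at ωB97M-V/def2-TZVP//B3LYP-D3(BJ)/def2-SVP in the gas phase. Changing the standard state as well leaves a barrier of 16.4 kcal/mol in free energy (low modes after Grimme, 1 M) above the separated molecules at ωB97M-V/def2-TZVP//B3LYP-D3(BJ)/def2-SVP in the gas phase.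

Then the level of theory: on the geometries optimised at B3LYP-D3(BJ)/def2-SVP, the saddle point's and those of the minima on both sides, the barrier in electronic energy above the separated molecules in the gas phase comes to -1.3 kcal/mol at B3LYP-D3(BJ)/def2-SVP, 5.8 kcal/mol at B3LYP/6-31G(d), -2.0 kcal/mol at B3LYP-D3(BJ)/6-31G(d), 4.8 kcal/mol at M06-2X/def2-TZVP and 3.4 kcal/mol at ωB97M-V/def2-TZVP. Two shifts worth keeping next to that follow. Set against B3LYP-D3(BJ)/def2-SVP, B3LYP/6-31G(d)//B3LYP-D3(BJ)/def2-SVP raises the barrier, counted from the separated molecules, by 7.2 kcal/mol, both in electronic energy in the gas phase. Set against B3LYP-D3(BJ)/def2-SVP, M06-2X/def2-TZVP//B3LYP-D3(BJ)/def2-SVP raises the barrier, counted from the separated molecules, by 6.1 kcal/mol, both in electronic energy in the gas phase.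

Solvent models come at the end. Going from the gas phase to the SMD (solvation model based on density) continuum model of toluene at B3LYP-D3(BJ)/def2-SVP, in electronic energy, moves the barrier, counted from the separated molecules, by 0.3 kcal/mol, which counts as about the same. Going from the gas phase to the SMD (solvation model based on density) continuum model of acetonitrile at B3LYP-D3(BJ)/def2-SVP, in electronic energy, moves the barrier, counted from the separated molecules, by 0.3 kcal/mol, which counts as about the same.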